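`CC/[CH:1]=[N+:8](/C)[CH2-:4].CC[C:6]#[C:3]C`

Notes to self. C1 carries an ethyl group and a hydrogen, C4 is a bare methylene end, and N8 between them carries a methyl group. On the alkyne, C3 carries a methyl group and C6 an ethyl group. Drawn out, the step is `CC/[CH:1]=[N+:8](/C)[CH2-:4].CC[C:6]#[C:3]C>>CC[C@H:1]1[N:8](C)[CH2:4][C:6](CC)=[C:3]1C`. Reading the drawing, C1-C3 and C4-C6 form, and the product has a five-membered ring.

The step drawn here, read from left to right, is a 1,3-dipolar cycloaddition of an azomethine ylide to an alkyne.

The forecaster reasoned that a dipole with only alkyl groups would have a very high-lying filled orbital. It reasoned that the alkyne, also with only alkyl groups, would leave a wider orbital gap than an electron-poor partner. It judged that such a dipole should still be reactive enough toward this alkyne. The forecaster assumed that losing the ylide's delocalization would cost some energy. For the overall step the forecaster reasoned that two new carbon-carbon bonds would replace the weak alkyne pi bond and the ylide's pi system. It expected the step to release heat since the ring would keep a double bond and the ylide should have little stabilisation to give up.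

Here the level is ωB97M-V/def2-TZVP//B3LYP-D3(BJ)/def2-SVP in the gas phase, energies are told in electronic energy and a barrier is measured from the separated molecules, save where something else is named.

The calculation gives a 5.0 kcal/mol barrier at ωB97M-V/def2-TZVP//B3LYP-D3(BJ)/def2-SVP in the gas phase, in electronic energy, above the separated molecules. The blind forecast of 10.0 kcal/mol for the barrier in electronic energy above the separated molecules at ωB97M-V/def2-TZVP//B3LYP-D3(BJ)/def2-SVP in the gas phase was 5.0 kcal/mol too high.

Now the kinds of energy, one at a time. Zero-point energy is the vibrational energy that a molecule keeps even at absolute zero. Counting it in, the saddle point has a 7.1 kcal/mol barrier at ωB97M-V/def2-TZVP//B3LYP-D3(BJ)/def2-SVP in the gas phase, in electronic energy with zero-point energy, above the separated molecules. Enthalpy comes next, with a 6.2 kcal/mol barrier at ωB97M-V/def2-TZVP//B3LYP-D3(BJ)/def2-SVP in the gas phase, in enthalpy, above the separated molecules. Free energy, harmonic at first, brings a 21.1 kcal/mol barrier at ωB97M-V/def2-TZVP//B3LYP-D3(BJ)/def2-SVP in the gas phase, in free energy (harmonic, 1 atm), above the separated molecules. The low modes after Grimme bring a 20.9 kcal/mol barrier at ωB97M-V/def2-TZVP//B3LYP-D3(BJ)/def2-SVP in the gas phase, in free energy (low modes after Grimme, 1 atm), above the separated molecules. A change of standard state brings a 19.2 kcal/mol barrier at ωB97M-V/def2-TZVP//B3LYP-D3(BJ)/def2-SVP in the gas phase, in free energy (harmonic, 1 M), above the separated molecules. With the low modes after Grimme, the same standard state brings a 19.1 kcal/mol barrier at ωB97M-V/def2-TZVP//B3LYP-D3(BJ)/def2-SVP in the gas phase, in free energy (low modes after Grimme, 1 M), above the separated molecules.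

So far every count started at the separated molecules. The other starting point is the complex of the two partners. From that complex the saddle point has an 8.1 kcal/mol barrier at ωB97M-V/def2-TZVP//B3LYP-D3(BJ)/def2-SVP in the gas phase, in electronic energy, above the complex of the two partners. In free energy with the low modes after Grimme, the same saddle point has a 10.8 kcal/mol barrier at ωB97M-V/def2-TZVP//B3LYP-D3(BJ)/def2-SVP in the gas phase, in free energy (low modes after Grimme, 1 atm), above the complex of the two partners.

Last, where the step leads. The step has a reaction energy of -77.1 kcal/mol at ωB97M-V/def2-TZVP//B3LYP-D3(BJ)/def2-SVP in the gas phase, in electronic energy, between the minima at the two ends of the path. It also has a reaction energy of -84.1 kcal/mol at ωB97M-V/def2-TZVP//B3LYP-D3(BJ)/def2-SVP in the gas phase, in electronic energy, between the separate, relaxed molecules of the two sides. The blind forecast of -68.0 kcal/mol for the reaction energy in electronic energy between the separate, relaxed molecules of the two sides at ωB97M-V/def2-TZVP//B3LYP-D3(BJ)/def2-SVP in the gas phase was 16.1 kcal/mol too high.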